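Fluoro member: `C[C:2]1(C)[O:5][CH:8]=[C:4]1F>>C[C:2](C)=[C:4](F)[CH:8]=[O:5]`. Acetoxy member: `CC(=O)O[C:4]1=[CH:8][O:5][C:2]1(C)C>>CC(=O)O[C:4]([CH:8]=[O:5])=[C:2](C)C`. As drawn, from left to right, either reaction is a four-electron ring opening of a 2H-oxete.

Same in both: one four-membered ring of three carbons and one oxygen, with a double bond in the ring. Walking round it, C2 carries two methyl groups and is bonded to O5; O5 is bonded to C8, which carries a hydrogen; C8 is double-bonded to C4; and C4 is bonded to C2. The reacting atoms are the same in both as well. O5-C2 breaks. No other bond is broken, and no new bond joins atoms that were unbonded. C8-C4 drops to a single bond, O5-C8 rises to a double bond, and C4-C2 rises to a double bond.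

The one thing changed is the group on C4: a fluorine atom in the fluoro member, and in the acetoxy member an acetoxy group attached through its single-bonded oxygen. C4 keeps this group throughout. The group is on neither end of the bond that breaks, but C4 is directly bonded to C2, and C2 is one of those ends.

Each product is an open chain, an unsaturated aldehyde: `C[C:2](C)=[C:4](F)[CH:8]=[O:5]` from the fluoro member and `CC(=O)O[C:4]([CH:8]=[O:5])=[C:2](C)C` from the acetoxy member. C8 and O5 make up the aldehyde group on C4, and C2 still has its two methyl groups.

The barriers are told in electronic energy, in the gas phase; a gap is called only where it is larger than 1.0 kcal/mol; the energies at both levels rest on the geometries optimised at B3LYP-D3(BJ)/def2-SVP; the zero of both barriers is the reactant at its lowest located minimum. At M06-2X/def2-TZVP the barrier is 32.2 kcal/mol for the fluoro member and 29.9 kcal/mol for the acetoxy member; the gap is 2.3 kcal/mol, and the lower barrier is the acetoxy member's. The fluoro member's barrier stands at 29.6 kcal/mol and the acetoxy member's at 27.1 kcal/mol at ωB97M-V/def2-TZVP: the two lie 2.5 kcal/mol apart, and the acetoxy member has the lower barrier. From M06-2X/def2-TZVP to ωB97M-V/def2-TZVP the fluoro member's barrier moves by -2.6 kcal/mol and the acetoxy member's by -2.8 kcal/mol; the acetoxy member's barrier less the fluoro member's makes a gap of -2.3 kcal/mol before the change and of -2.5 kcal/mol after, a move of 0.2 kcal/mol. With 368 pairs of 264 reactions of this class counted, the median size of a barrier's move is 2.6 kcal/mol, that of a gap's move 0.2 kcal/mol; 0.4 kcal/mol or less holds for eight of ten gaps; the order that is called at M06-2X/def2-TZVP, in 296 pairs, stands at ωB97M-V/def2-TZVP in 288, is turned round in none and is too close to call in 8; this pair is among those counted. For a further pair of this class, take the gap at M06-2X/def2-TZVP as the estimate of the gap at ωB97M-V/def2-TZVP, usually to within 0.4 kcal/mol; a single barrier is another matter: its median move, 2.6 kcal/mol, is at least twice the gap's, 0.2 kcal/mol; these numbers are on the change of level alone, not on how true either level is. The gap of this pair moves by 0.2 kcal/mol, which lies within the 0.4 kcal/mol of eight in ten; the order of the two holds, with the acetoxy member the lower at M06-2X/def2-TZVP as at ωB97M-V/def2-TZVP.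

How often such an estimate holds was counted on some computed cases of the class; for further cases it may hold less often.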